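`F[C:5]F.C[C:9](Cl)=[CH2:2]`

Two fluorines sit on C5, the carbon of the carbene `F[C:5]F`. The alkene `C[C:9](Cl)=[CH2:2]` carries a methyl group and a chlorine on C9, and its other alkene carbon, C2, is a methylene end. The product side is a single molecule, the cyclopropane `C[C@@:9]1(Cl)[C:5](F)(F)[CH2:2]1`. As drawn, from left to right, this step is an addition of a singlet carbene to an alkene (cyclopropanation). Two new bonds stand in the product, C5-C2 and C5-C9, and both start at the carbene carbon. C5 has two bonds on the reactant side and four on the product side. C2-C9, the double bond of the alkene, drops to a single bond. Every atom of the two starting molecules stands in the product, and none is lost. C9 is a stereocentre in the product, and the drawing gives one of its two mirror-image forms. A reaction energy here is the product side's energy less the reactant side's, taken between the separate, relaxed molecules of the two sides; the level is B3LYP-D3(BJ)/def2-SVP in the gas phase, for geometries and harmonic frequencies too; in this class two molecules become one. A correction of +4.0 kcal/mol leads from this step's reaction energy of -51.1 kcal/mol in electronic energy to -47.1 kcal/mol with zero-point energy. The correction is a change in zero-point energy, the energy that every vibration keeps even at absolute zero: one molecule made from two has more vibrations than the two had together. Taking every class together, over 22,029 computed steps in which two molecules become one, none larger than 28 non-hydrogen atoms, the median of the corrections is +4.5 kcal/mol and four in five fall between +3.4 kcal/mol and +5.6 kcal/mol; for a similar step of a class not counted here: add 4.5 kcal/mol to its electronic reaction energy; margin 1.1 kcal/mol. That margin comes from the classes counted, most of them cycloadditions, and holds less often outside them. Set apart as this class, 134 counted steps show a median correction of +4.0 kcal/mol, with +3.6 kcal/mol to +4.3 kcal/mol for four in five; the step told here stands inside that range. The class's rule gives a further step's reaction energy with zero-point energy as its electronic reaction energy plus 4.0 kcal/mol, give or take 0.4 kcal/mol, as far as that range reaches from the median; such a margin covers the correction alone and says nothing of how accurate either reaction energy is. Here the rule by the count of molecules yields -46.6 kcal/mol and the calculation -47.1 kcal/mol: a gap of 0.5 kcal/mol, inside that rule's margin of 1.1 kcal/mol. With the class's median, -51.1 kcal/mol plus 4.0 kcal/mol, the estimate for this step, -47.1 kcal/mol, meets the computed value to the tenth; the nearer estimate is the class's.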